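Drawn out as `C/[N+:8]([O-:6])=[CH:4]/C1CC1.CC(=O)[C:9]#[CH:2]>>CC(=O)[C:9]1=[CH:2][O:6][N:8](C)[C@@H:4]1C1CC1`, the job is to make C4-C9 and O6-C2, and no bond has to be broken outright. The step drawn here, read from left to right, is a 1,3-dipolar cycloaddition of a nitrone to an alkyne.

The nitrone is `C/[N+:8]([O-:6])=[CH:4]/C1CC1`. Its reacting unit is a chain of three atoms, C4, N8 and O6: C4 is double-bonded to N8, and N8 is single-bonded to O6. N8 carries the formal positive charge and O6 the formal negative charge. N8 also bears a methyl group. C4 bears one hydrogen and a cyclopropyl ring, so a ring of three carbons is attached directly to a reacting atom.

The alkyne is `CC(=O)[C:9]#[CH:2]`. Its reacting unit is the triple bond C9-C2. C2 is the open end of the alkyne and bears a hydrogen. C9 is the inner end and bears an acetyl group, so a ketone carbonyl sits right next to C9. The carbon and oxygen of that carbonyl carry no labels, and they come through to the product as drawn.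

Now the pairing. C4, the carbon with the cyclopropyl ring, joins C9, the carbon with the acetyl group, and C4-C9 is the new bond on that side. O6 joins C2, the carbon with the hydrogen, and O6-C2 is the new bond on the other side. In the same step, C4-N8 drops to a single bond, and C9-C2 goes from a triple bond to a double bond. At the saddle point the reacting atoms C4, C9, C2, O6 and N8 form a ring of five atoms.

The product is `CC(=O)[C:9]1=[CH:2][O:6][N:8](C)[C@@H:4]1C1CC1`. Read around its ring in the drawing: O6, N8, C4, C9, C2 and back to O6, five atoms in all. It carries no formal charges. Every atom of both molecules ends up in it. N8 keeps its methyl group, C9 its acetyl group and C2 its hydrogen. C4 keeps its hydrogen and its cyclopropyl ring, and it is now a stereocentre, drawn with one configuration. C9-C2 is the one carbon-carbon double bond of the new ring.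

Counted from the complex of the two partners, the energies are electronic, at B3LYP-D3(BJ)/def2-SVP in the gas phase; how far a bond has come is measured by the share made of its change in Wiberg bond order from end to end of the path. This step's barrier is 12.5 kcal/mol and its reaction energy -46.8 kcal/mol. The saddle point has C4-C9 at 2.31 Å (bond order 0.26) and O6-C2 at 1.95 Å (bond order 0.41). The 223 steps of its class, computed alike, have a median of 31% for how far the two forming bonds have come at the saddle point, and eight of ten lie between 28% and 33%; here it is 30% on the mean: this step lies inside that span. Halved at the median of their reaction energies, -43.3 kcal/mol, these steps show a median of 29% at the saddle points of the more downhill half and of 32% in the other half: in this class the bonds have come less far at the saddle points of the more downhill steps; this step is of the more downhill half. Three classes computed alike, in the order of their median reaction energies, each with that median and with the median of how far the bonds have come at its saddle points: this step's own class, 223 steps: -43.3 kcal/mol, 31%; 66 steps of the kind a transfer of two hydrogens from formic acid to a carbonyl group, drawn as one step: -17.7 kcal/mol, 42%; 632 steps of the kind an electrocyclic ring opening of a cyclobutenone to a vinylketene: -1.5 kcal/mol, 59%. Eight of ten or more of the steps of this step's class keep within 3 points of its median; allow for as much on a next step of the class; less far the more downhill that next step is.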